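`C[C:1](C)([C:8](N)=O)[CH2:4]N`

Read as drawn, the reactant is a small molecule built around one carbon, C1. C1 carries two methyl groups and two further carbons, and it bears no hydrogen of its own. One of those further carbons is C8, the carbon of a primary amide, with its carbonyl oxygen and its amino group. The other is C4, a methylene carbon that bears an amino group and two hydrogens, one of them named H4. The reaction as drawn is `C[C:1](C)([C:8](N)=O)[CH2:4]N>>C[C:1](C)=[CH:4]N.N[CH:8]=O`. The two products are `CC(C)=CN` and `NC=O`, so one molecule becomes two.

Comparing the two sides gives the list of changes. Two bonds break, C4-H4 and C1-C8. One bond forms, C8-H4. C1-C4 rises to a double bond. The reacting atoms H4, C4, C1 and C8 form a ring of four atoms at the transition state.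

From these structures a forecaster reasoned that the step is the reverse of adding a formyl hydrogen across an alkene. The forecaster judged that a four-membered array of this kind would be electronically disfavoured. It thought that the methyl groups on C1 would lower the cost of cleaving C1-C8 only a little. It reasoned that the amino group on C4 should make C4-H4 easier to stretch, and it argued that the amide nitrogen on C8 should work against the new C8-H4 bond. The forecaster concluded that none of this would rescue the geometry. The forecaster reasoned that a carbon-carbon bond and a carbon-hydrogen bond would be traded for a weaker carbon-hydrogen bond and a pi bond, though it was mistaken in calling the new bond weaker: C8-H4 in formamide is about as strong as C4-H4 next to the amino group. It expected a strongly uphill step, and it expected a late transition state resembling the separated products. The forecaster reasoned that C8 would accept hydrogen well only after the loss of C1-C8; it concluded that C4-H4 would change before C8-H4. It expected a single concerted passage through one transition state, with no hidden intermediate.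

Two conventions apply to everything that comes next. Throughout, energies are given in electronic energy at B3LYP-D3(BJ)/def2-SVP in the gas phase, unless something else is named, and a barrier is counted from the minimum at the reactant end of the path. For the bonds, by bond order is meant the Wiberg bond order in the IAO basis, by charge the IAO charge.

How far along the stretch in which the bonds change does the saddle point stand? The transition state lies at 29% of the stretch of the path in which the bonds change. Attention in the ring of four atoms goes to H4 on its two carbons and to the bond from C1 to C8; at 29% of the stretch of the path in which the bonds change the electronic energy at B3LYP-D3(BJ)/def2-SVP in the gas phase is 78.0 kcal/mol above the minimum at the reactant end of the path, with C8-H4 at 1.28 Å (bond order 0.63), C4-H4 at 1.82 Å (0.20), C1-C8 at 1.59 Å (0.85). The climb to this point comes to a barrier of 78.0 kcal/mol in electronic energy above the minimum at the reactant end of the path at B3LYP-D3(BJ)/def2-SVP in the gas phase. Beside it stands a barrier of 80.7 kcal/mol in electronic energy above the minimum at the reactant end of the path at ωB97M-V/def2-TZVP//B3LYP-D3(BJ)/def2-SVP in the gas phase. On the height of this saddle point, the blind forecast of 72.0 kcal/mol for the barrier in electronic energy above the minimum at the reactant end of the path at B3LYP-D3(BJ)/def2-SVP in the gas phase lies 6.0 kcal/mol under the calculated value. The blind forecast that the transition state would be late does not hold: judged by how far the bond changes have come, the transition state is central.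

Do the bonds move as one or in turn? Each of the changing bonds can be placed on the stretch by its own mark. C4-H4 is half changed at 18% of the stretch of the path in which the bonds change, and C8-H4 is half changed at 22% of that stretch. C1-C8 is half changed at 65% of that stretch. For the two bonds at H4, the blind forecast that C4-H4 would change before C8-H4 along the path does not hold: along the path C4-H4 and C8-H4 change together. Along the path C1-C8 lags behind C8-H4, and along the path C4-H4 changes before C1-C8. The forecaster's expectation that C8 would accept hydrogen well only after the loss of C1-C8 therefore does not hold. As to the course of the whole passage, the blind forecast that the path would run in one stage holds: along the path the bonds change in one stage.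

The next place to look is the bond between C1 and C8, on the product side of the saddle point. At 76% of the stretch of the path in which the bonds change the electronic energy at B3LYP-D3(BJ)/def2-SVP in the gas phase is 55.6 kcal/mol above the minimum at the reactant end of the path, with C8-H4 at 1.12 Å (bond order 0.89), C4-H4 at 2.33 Å (0.00), C1-C8 at 2.02 Å (0.34). The point at 76% of that stretch is not the path's end: its energy stands 34.0 kcal/mol above the minimum at the product end of the path. The step as a whole comes out with a 21.6 kcal/mol reaction energy in electronic energy between the minima at the two ends of the path at B3LYP-D3(BJ)/def2-SVP in the gas phase.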